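`C[O:5][C:7](=[O:2])[CH:9]=[C:1](C)C`

Which bonds have to be made and broken among C1, O5 and C7 is read off the labelled reaction: `C[O:5][C:7](=[O:2])[CH:9]=[C:1](C)C>>C[O:5][C:1](C)(C)[CH:9]=[C:7]=[O:2]`. A carbon-oxygen bond forms, a carbon-oxygen bond breaks, a carbon-carbon single bond becomes a double bond and a carbon-carbon double bond becomes a single bond: this pattern the step shares with the other members of its class, steps that start from one molecule, all from two public data sets, all recomputed at one level. In the steps of one class the same bonds change and the same ones share an atom; the members have at most 10 non-hydrogen atoms.

The reactant is a methyl ester of an unsaturated acid, with a carbon-carbon double bond next to the ester carbon. C7 is that ester carbon: it bears O2 by a double bond, and the methoxy oxygen O5 and C9 each by a single bond. O5 carries a methyl group besides its bond to C7. C9 carries one hydrogen and stands in a double bond to C1, and C1 carries two methyl groups. C1-O5 forms and O5-C7 breaks. C1-C9 drops to a single bond, and C9-C7 rises to a double bond. At the saddle point, four of the five labelled atoms form a ring, and the other labelled atom lies outside it. The product is a ketene: C7 now bears C9 and O2, each by a double bond, and C1 is a saturated carbon bearing the methoxy oxygen O5.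

The two barriers told here count from the minimum at the reactant end of the path; in this class one molecule passes through the saddle point; all at B3LYP-D3(BJ)/def2-SVP in the gas phase, the geometries and harmonic frequencies too. No vibration is ever at rest; what all of them keep at absolute zero is the zero-point energy, and its change enters the barrier. The electronic barrier of this step, 59.5 kcal/mol, becomes 57.2 kcal/mol with zero-point energy: the correction amounts to -2.3 kcal/mol. -2.5 kcal/mol is the median correction over 284 of the class's steps, and -3.2 kcal/mol to -1.6 kcal/mol holds four in five of them; the step told here lies inside that range. For a further step of the class: its electronic barrier less 2.5 kcal/mol, margin 0.9 kcal/mol: enough in at least four of five counted steps. What the median correction gives here, 57.0 kcal/mol, misses the computed 57.2 kcal/mol by 0.2 kcal/mol: inside the margin.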